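`C[C:9](=[CH2:8])[CH-:6][N+:3]#[C:4]c1ccco1`

A: A furan ring sits on C4, a methyl group sits on C9, and C8 is a methylene end. C6 bears the formal negative charge and N3 the formal positive charge. The step as drawn: `C[C:9](=[CH2:8])[CH-:6][N+:3]#[C:4]c1ccco1>>C[C:9]1=[CH:6][N:3]=[C:4](c2ccco2)[CH2:8]1`. As drawn, from left to right, this step is a 1,5-electrocyclisation of a C-vinyl nitrile ylide.

B: Which bonds have to change?

A: C4-C8 forms, and it is the one bond that does. C6-C9 rises to a double bond, C9-C8 drops to a single bond, and N3-C4 drops from a triple to a double bond. The product carries a five-membered ring.

B: Then the open questions are these: how long is C4-C8 at the transition state, and how far has it come?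

A: The optimised structure has C4-C8 measuring 2.42 Å at the transition state, with C4-C8 measuring 1.51 Å at the product end of the path. Charges are IAO charges and bond orders are Wiberg bond orders in the IAO basis, at B3LYP-D3(BJ)/def2-SVP. On that scale C4-C8 has made 25% of its change in bond order at the transition state, with a C4-C8 bond order of 0.31.

B: And what do the bonds of the chain, C6-C9, C9-C8 and C6-N3, look like at that point?

A: The chain shows a C6-C9 bond order of 1.30, a C9-C8 bond order of 1.55 and a C6-N3 bond order of 1.43. Along the path the bonds change in one stage, and the transition state is early.

B: What happens to the charge on the two carbons that join?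

A: The path starts with -0.06 e on C4 at the reactant end of the path and reaches 0.01 e on C4 at the transition state. The other end pairs -0.32 e on C8 at the reactant end of the path with -0.33 e on C8 at the transition state.

B: How high is the climb, and where does the step end?

A: Unless something else is named, barriers are counted from the reactant at its lowest located minimum and given in enthalpy, in the gas phase, at ωB97X-D/def2-SVP//B3LYP-D3(BJ)/def2-SVP. The climb comes out as an 11.4 kcal/mol barrier at ωB97X-D/def2-SVP//B3LYP-D3(BJ)/def2-SVP in the gas phase, in enthalpy, above the reactant at its lowest located minimum. The step ends at a reaction energy of -48.5 kcal/mol at ωB97X-D/def2-SVP//B3LYP-D3(BJ)/def2-SVP in the gas phase, in enthalpy, between the reactant and the product, each at its lowest located minimum.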